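`COC[C@@H:6]1[CH:1]=[CH:8][CH2:3][C:5](=O)[O:9]1>>COC/[CH:6]=[CH:1]\[CH:8]=[CH2:3].O=[C:5]=[O:9]`

`O=[C:5]1[CH2:3][CH:8]=[CH:1][C@H:6](C2CCCC2)[O:9]1>>O=[C:5]=[O:9].C1CCC(/[CH:6]=[CH:1]\[CH:8]=[CH2:3])C1`

Each of the two reactions drawn here, read from left to right, is a retro-hetero-Diels-Alder loss of carbon dioxide from a 3,6-dihydro-2-pyranone to a diene.

The methoxymethyl member and the cyclopentyl member differ in a single group, the one on C6. In the methoxymethyl member, C6 bears a methylene carbon, which carries a methoxy group; in the cyclopentyl member, C6 bears a saturated carbocycle of five atoms, attached through one of its ring carbons. Each reactant is a cyclic ester with a ring of six atoms. Around that ring run O9, C5, C3, C8, C1 and C6. C5 is the carbonyl carbon, C3 is a methylene carbon, C8 and C1 share the ring double bond, and C6 closes the ring through O9.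

In both reactions, the ring bonds C3-C5 and C6-O9 break, and no bond is drawn between atoms that were previously unconnected. C3-C8 rises to a double bond, C1-C6 rises to a double bond, C8-C1 drops to a single bond, and O9-C5 rises to a double bond. The varied group therefore sits directly on an atom of a breaking bond, and it stays on C6 in the product. The products are carbon dioxide, built from C5 and its two oxygens, and an open-chain diene with the carbon sequence C3, C8, C1, C6.

No lower barrier is named where the two lie within 1.0 kcal/mol; the geometries come from B3LYP-D3(BJ)/def2-SVP for both levels; electronic energy and the gas phase hold for every barrier here; the zero of both barriers is the reactant at its lowest located minimum.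

At M06-2X/def2-TZVP one finds a barrier of 53.4 kcal/mol for the methoxymethyl member and of 50.7 kcal/mol for the cyclopentyl member, a gap of 2.7 kcal/mol with the cyclopentyl member as the lower.

For the methoxymethyl member the barrier at ωB97M-V/def2-TZVP is 52.3 kcal/mol, for the cyclopentyl member it is 49.7 kcal/mol; between the two lies a gap of 2.6 kcal/mol, the cyclopentyl member being the lower.

Set against M06-2X/def2-TZVP, ωB97M-V/def2-TZVP moves the methoxymethyl member's barrier by -1.1 kcal/mol and the cyclopentyl member's by -1.0 kcal/mol; the gap, the cyclopentyl member's barrier less the methoxymethyl member's, goes from -2.7 kcal/mol to -2.6 kcal/mol: a move of 0.1 kcal/mol.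

For the 387 pairs counted in this class, which 306 reactions make up, barriers move by 1.5 kcal/mol in the median, gaps by 0.2 kcal/mol, each taken without its sign; in eight of ten pairs the gap moves by 0.4 kcal/mol at most; among the 255 pairs with a called gap at M06-2X/def2-TZVP the order is the same at ωB97M-V/def2-TZVP for 243, the other way round for none and too close to call for 12; this pair is one of those counted.

When a further pair of the class is taken up, the gap at M06-2X/def2-TZVP carries over to ωB97M-V/def2-TZVP as it is, within 0.4 kcal/mol in eight cases of ten; against a gap's 0.2 kcal/mol, a barrier's own median move is 1.5 kcal/mol: twice as much or more; how true either level is lies outside these numbers.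

Here the gap moves by 0.1 kcal/mol and so lies within the 0.4 kcal/mol that eight of ten keep; the pair's order holds: the cyclopentyl member has the lower barrier at M06-2X/def2-TZVP and at ωB97M-V/def2-TZVP.

How often such an estimate holds was counted on some computed cases of the class; for further cases it may hold less often.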